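`FC(F)(F)/[N:4]=[CH:7]/[C:9]1=[C:6]([CH3:5])CCCC1`

Nitrogen N4 carries a trifluoromethyl group and is doubly bonded to C7, a carbon bearing one hydrogen. The molecule holds one six-membered carbon ring. C7 is attached to the ring atom C9, and C9 is doubly bonded to its ring neighbour C6. C6 bears the methyl carbon C5, which holds the migrating hydrogen H5. The reaction as drawn is `FC(F)(F)/[N:4]=[CH:7]/[C:9]1=[C:6]([CH3:5])CCCC1>>FC(F)(F)[NH:4]/[CH:7]=[C:9]1/CCCC[C:6]1=[CH2:5]`. The step drawn here, read from left to right, is a [1,5] sigmatropic shift of hydrogen from a methyl group, cis to the imine carbon and facing the lone pair of nitrogen, to the nitrogen of a 1-azadiene, giving a dienamine. The H5-C5 bond breaks and the H5-N4 bond forms in the same step. C5-C6 rises to a double bond, C6-C9 drops to a single bond, C9-C7 rises to a double bond and C7-N4 drops to a single bond.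

How high is the saddle point of this shift above the reactant? And does one number answer that, once the kind of energy is varied? Throughout, energies are given in electronic energy at ωB97M-V/def2-TZVP//B3LYP-D3(BJ)/def2-SVP in the gas phase and a barrier is counted from the reactant at its lowest located minimum, unless something else is named. The shift faces a barrier that comes to 30.6 kcal/mol in electronic energy above the reactant at its lowest located minimum at ωB97M-V/def2-TZVP//B3LYP-D3(BJ)/def2-SVP in the gas phase. The other kinds of energy start from this electronic figure. With zero-point energy included, the shift has a barrier that comes to 27.7 kcal/mol in electronic energy with zero-point energy above the reactant at its lowest located minimum at ωB97M-V/def2-TZVP//B3LYP-D3(BJ)/def2-SVP in the gas phase. Enthalpy is the next kind, and for it the shift has a barrier that comes to 27.2 kcal/mol in enthalpy above the reactant at its lowest located minimum at ωB97M-V/def2-TZVP//B3LYP-D3(BJ)/def2-SVP in the gas phase. Free energy in the harmonic treatment gives a barrier that comes to 28.0 kcal/mol in free energy (harmonic, 1 atm) above the reactant at its lowest located minimum at ωB97M-V/def2-TZVP//B3LYP-D3(BJ)/def2-SVP in the gas phase. The treatment of low modes after Grimme gives each vibration an entropy between that of a harmonic oscillator and that of a free rotor, the closer to the rotor the softer the vibration, while zero-point energy and enthalpy stay harmonic. With low modes handled this way, the shift has a barrier that comes to 28.2 kcal/mol in free energy (low modes after Grimme, 1 atm) above the reactant at its lowest located minimum at ωB97M-V/def2-TZVP//B3LYP-D3(BJ)/def2-SVP in the gas phase. The standard state is the last choice in the energy. For the other standard state, the harmonic treatment gives a barrier that comes to 28.0 kcal/mol in free energy (harmonic, 1 M) above the reactant at its lowest located minimum at ωB97M-V/def2-TZVP//B3LYP-D3(BJ)/def2-SVP in the gas phase, and the treatment after Grimme gives a barrier that comes to 28.2 kcal/mol in free energy (low modes after Grimme, 1 M) above the reactant at its lowest located minimum at ωB97M-V/def2-TZVP//B3LYP-D3(BJ)/def2-SVP in the gas phase.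

Where does the step lead? The shift has a 2.6 kcal/mol reaction energy in electronic energy between the minima at the two ends of the path at B3LYP-D3(BJ)/def2-SVP in the gas phase. The step shows a 2.2 kcal/mol reaction energy in electronic energy between the minima at the two ends of the path at ωB97M-V/def2-TZVP//B3LYP-D3(BJ)/def2-SVP in the gas phase.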